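Let us put the two partners side by side on the whiteboard, every bond still as drawn. One is `[H]/[N:8]=[O+:6]/[CH-:5]O`: carbon C5 carries a formal negative charge and a hydroxyl group, its neighbour O6 carries the formal positive charge, and O6 is doubly bonded to N8, which holds one hydrogen. The other is ethane, `C[CH3:4]`, and we mark one methylene-to-be carbon, C4, and one of its hydrogens, H4. The product is `C[CH2:4][CH:5](O)[O:6][NH2:8]`, a single chain.

We read the changes straight off the drawings. C5-C4 forms, which ties the ethyl group to the carbon that bears the hydroxyl group. N8-H4 forms, and that gives nitrogen its second hydrogen. C4-H4 breaks. What ethane gives up at C4 ends on N8, and C4 itself ends on C5, with O6 sitting between those two receiving atoms.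

What do we want to know? Where along the path does the transition state lie? How high is it? Does the path run in one stage, or does it pause somewhere? And at the top, how does the breaking of the bond from C4 to H4 compare with the making of the bond from N8 to H4?

Two conventions, then we walk. For the bookkeeping of bonds, bond orders are Wiberg bond orders in the IAO basis. For the energies, what follows is electronic energy at B3LYP-D3(BJ)/def2-SVP in the gas phase wherever nothing else is named, with each barrier counted from the complex of the two partners.

We start at the reactant end and look at three distances: carbon to carbon, nitrogen to the hydrogen, and that hydrogen to its own carbon. In the calculation, at 1% of the stretch of the path in which the bonds change the electronic energy at B3LYP-D3(BJ)/def2-SVP in the gas phase is 5.3 kcal/mol above the complex of the two partners, with C5-C4 at 2.70 Å (bond order 0.04), N8-H4 at 1.90 Å (0.09), C4-H4 at 1.11 Å (0.87).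

Next we look for the top of the profile. As computed, the transition state comes at 40% of the stretch of the path in which the bonds change. The three bonds there deserve a look of their own: at 40% of the stretch of the path in which the bonds change the electronic energy at B3LYP-D3(BJ)/def2-SVP in the gas phase is 19.8 kcal/mol above the complex of the two partners, with C5-C4 at 2.35 Å (bond order 0.29), N8-H4 at 1.35 Å (0.44), C4-H4 at 1.35 Å (0.49). For the hydrogen caught between its two heavy atoms, C4-H4 and N8-H4 are about equally far along at the transition state. Regarding the position of this saddle point, judged by how far the bond changes have come, the transition state is central.

As for the height, the climb comes out as a 19.8 kcal/mol barrier in electronic energy above the complex of the two partners at B3LYP-D3(BJ)/def2-SVP in the gas phase. A single-point energy on the same geometry yields a 20.7 kcal/mol barrier in electronic energy above the complex of the two partners at ωB97M-V/def2-TZVP//B3LYP-D3(BJ)/def2-SVP in the gas phase.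

Is there a pause on the way? On that matter, the path has a single stage.

Now we move on toward the product end. The thing to watch is where H4 stands relative to N8 and C4, and what separation remains between C5 and C4. The optimised path shows that at 76% of the stretch of the path in which the bonds change the electronic energy at B3LYP-D3(BJ)/def2-SVP in the gas phase is 8.7 kcal/mol below the complex of the two partners, with C5-C4 at 2.06 Å (bond order 0.76), N8-H4 at 1.03 Å (0.87), C4-H4 at 1.93 Å (0.04).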